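`C1CCC(/[CH:8]=[S+:5]/[O-:4])C1.FC(F)(F)[C:3]#[CH:1]`

Five atoms make up the ring in which the bonds change: C8, S5 and O4 of one molecule, C3 and C1 of the other. The three-atom unit belongs to the sulfine `C1CCC(/[CH:8]=[S+:5]/[O-:4])C1`. Its chain runs from C8 through S5 to O4. C8 is double-bonded to S5, S5 bears a formal positive charge, and O4, bonded to S5 alone, bears a formal negative charge. C8 carries one hydrogen and a cyclopentyl group, and as drawn this group stands trans to O4 across the double bond. The other molecule, `FC(F)(F)[C:3]#[CH:1]`, is a terminal alkyne. C3 and C1 are joined by a triple bond, C3 bears a trifluoromethyl group, and C1 bears one hydrogen.

In the reaction two bonds form: C8-C3 joins the carbon end of the three-atom unit to the substituted alkyne carbon, and O4-C1 joins its oxygen end to the alkyne carbon that bears hydrogen. C8-S5 drops to a single bond, and C3-C1 drops to a double bond. The product, `FC(F)(F)[C:3]1=[CH:1][O:4][S:5][C@H:8]1C1CCCC1`, is a neutral five-membered ring that runs from C3 through C1, O4, S5 and C8 back to C3, and the formal charges of the sulfine are gone. Its one ring double bond lies between C3 and C1. The trifluoromethyl group stays on C3, which is now bonded to C8 as well. The hydrogen stays on C1, which is now bonded to O4 as well. S5 lies between O4 and C8. C8 keeps its hydrogen and the cyclopentyl group and is drawn as a stereocentre with a defined configuration. The trifluoromethyl and cyclopentyl groups therefore stand on neighbouring ring atoms.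

As drawn, this reaction is a 1,3-dipolar cycloaddition of a sulfine (a thiocarbonyl oxide) to an alkyne; a card of that class is counted over 49 such reactions that we have computed ourselves, each with a path that joins its two ends; all of them are computed here along the path that bonds the substituted carbon of the alkyne to the carbon end of the dipole, and vary in the group trans to the oxygen on the thiocarbonyl S-oxide's hydrogen-bearing carbon and in the group on the triple bond. Energies are electronic energies at ωB97M-V/def2-TZVP//B3LYP-D3(BJ)/def2-SVP in the gas phase; a barrier counts from the separated molecules. The card's barriers have a median of 16.8 kcal/mol; eight of ten lie between 14.8 kcal/mol and 23.4 kcal/mol. Tried on its own members, each left out in turn, the median of the others misses the calculated barrier by 2.6 kcal/mol on the mean; 53% of these estimates lie within two kcal/mol. Made without this reaction, the estimate is 16.9 kcal/mol. The calculation gives a barrier of 16.6 kcal/mol. This barrier lies inside the span in which eight of ten of the card's barriers lie. The estimate is 0.3 kcal/mol too high; this miss is smaller than the card's mean error, 2.6 kcal/mol. At the saddle point, for C8-C3 eight of ten of the card's reactions have 2.29 Å to 2.43 Å, the card estimates 2.35 Å, and the calculation gives 2.35 Å; for O4-C1 eight of ten of the card's reactions have 1.92 Å to 2.09 Å, the card estimates 2.02 Å, and the calculation gives 2.03 Å. Judged by how far the bond changes have come, the transition state is early.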